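Look at the left side of this reaction: `CO[C:8]1=[CH:11][C@@H:2]2[CH:5]=[C:3](c3ccccc3)[C@H:7]1[C:4](=O)[O:6]2>>O=[C:4]=[O:6].CO[c:8]1[cH:7][c:3](-c2ccccc2)[cH:5][cH:2][cH:11]1`. A methoxy group stands on C8, and C8 is bonded to the bridgehead C7. A phenyl group stands on C3, the other ring neighbour of C7. The carbonyl carbon C4 hangs on C7, and the ring oxygen O6 hangs on the second bridgehead, C2. What has to go? The bonds C7-C4 and C2-O6 break. C4 and its two oxygens leave as carbon dioxide, and the remaining six carbons make up a benzene ring carrying the methoxy and phenyl groups.

As drawn, from left to right, this step is a retro-Diels-Alder loss of carbon dioxide from the bicyclic adduct of a 2-pyrone and an alkyne.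

How hard should that be? The forecaster reasoned that the product would gain a benzene ring and release a very stable linear molecule. It reasoned that the methoxy and phenyl groups would help at the transition state. The barrier should therefore sit below that of a step that creates no benzene ring, but two bonds would have to stretch at once. The forecaster expected the reaction energy to be negative, driven by that new ring.

So how high is the climb? Barriers are counted from the reactant at its lowest located minimum; unless something else is named they are given in electronic energy, in the gas phase, at ωB97M-V/def2-TZVP//B3LYP-D3(BJ)/def2-SVP. The calculation places the saddle point at a barrier of 16.2 kcal/mol in electronic energy above the reactant at its lowest located minimum at ωB97M-V/def2-TZVP//B3LYP-D3(BJ)/def2-SVP in the gas phase. The blind forecast of 22.0 kcal/mol for the barrier in electronic energy above the reactant at its lowest located minimum at ωB97M-V/def2-TZVP//B3LYP-D3(BJ)/def2-SVP in the gas phase lies 5.8 kcal/mol over the calculated value.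

Now you can change the kind of energy. Zero-point energy is the vibrational energy that a molecule keeps even at absolute zero. Include that term and you reach a barrier of 14.6 kcal/mol in electronic energy with zero-point energy above the reactant at its lowest located minimum at ωB97M-V/def2-TZVP//B3LYP-D3(BJ)/def2-SVP in the gas phase. Enthalpy comes next, with a barrier of 14.7 kcal/mol in enthalpy above the reactant at its lowest located minimum at ωB97M-V/def2-TZVP//B3LYP-D3(BJ)/def2-SVP in the gas phase.

What about free energy? The harmonic treatment brings a barrier of 14.7 kcal/mol in free energy (harmonic, 1 atm) above the reactant at its lowest located minimum at ωB97M-V/def2-TZVP//B3LYP-D3(BJ)/def2-SVP in the gas phase. Change the treatment of the low modes and you read a barrier of 14.6 kcal/mol in free energy (low modes after Grimme, 1 atm) above the reactant at its lowest located minimum at ωB97M-V/def2-TZVP//B3LYP-D3(BJ)/def2-SVP in the gas phase. And the standard state? Switch it in the harmonic treatment and you find a barrier of 14.7 kcal/mol in free energy (harmonic, 1 M) above the reactant at its lowest located minimum at ωB97M-V/def2-TZVP//B3LYP-D3(BJ)/def2-SVP in the gas phase. The other treatment of the low modes then gives a barrier of 14.6 kcal/mol in free energy (low modes after Grimme, 1 M) above the reactant at its lowest located minimum at ωB97M-V/def2-TZVP//B3LYP-D3(BJ)/def2-SVP in the gas phase.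

Where does the step lead?

The path ends on a -44.8 kcal/mol reaction energy in electronic energy between the minima at the two ends of the path at ωB97M-V/def2-TZVP//B3LYP-D3(BJ)/def2-SVP in the gas phase. Its two ends also carry a -50.1 kcal/mol reaction energy in electronic energy between the minima at the two ends of the path at B3LYP-D3(BJ)/def2-SVP in the gas phase. The step closes with a -40.7 kcal/mol reaction energy in electronic energy between the separate, relaxed molecules of the two sides at ωB97M-V/def2-TZVP//B3LYP-D3(BJ)/def2-SVP in the gas phase. The blind forecast of -50.0 kcal/mol for the reaction energy in electronic energy between the separate, relaxed molecules of the two sides at ωB97M-V/def2-TZVP//B3LYP-D3(BJ)/def2-SVP in the gas phase lies 9.3 kcal/mol under the calculated value.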